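`[H]/N=C(\N)[CH:9]([C-:8]=[NH2+:4])[C:3](=C)O`

As drawn, C9 carries one hydrogen and an amidine group beside the reacting atoms C3 and C8: `[H]/N=C(\N)[CH:9]([C-:8]=[NH2+:4])[C:3](=C)O>>[H]/N=C(N)/[CH:9]=[C:8](\[C:3](=C)O)[NH2:4]`. What changes in this step is this: a carbon-carbon bond forms, a carbon-carbon bond breaks, a carbon-carbon single bond becomes a double bond and a carbon-nitrogen double bond becomes a single bond; the class of this step holds steps that start from one molecule, taken from a public data set and computed anew, that share one pattern of such changes with it. Membership goes by the changing bonds and by which of them share an atom, not by what else the molecule bears; the largest member has 10 non-hydrogen atoms. The reactant `[H]/N=C(\N)[CH:9]([C-:8]=[NH2+:4])[C:3](=C)O` is one neutral molecule with two formal charges, both in the C8-N4 unit: C8 carries the negative charge, and N4, which bears two hydrogens, carries the positive one. C8 has two bonded neighbours, C9 and N4, and bears no hydrogen. C3 is an alkene carbon with a hydroxy group and a double bond to a methylene end, and it is singly bonded to C9. In the step, C3 passes from C9 to the neighbouring atom C8: C3-C9 breaks and C3-C8 forms. C8-N4 drops to a single bond and C8-C9 rises to a double bond. At the saddle point C3, C8 and C9 form a three-membered ring, with N4 outside it. The product `[H]/N=C(N)/[CH:9]=[C:8](/[NH2:4])[C:3](=C)O` carries no formal charges, and the new bonds in it are C3-C8 and the double bond C8-C9. C8 now bears C3 and an amino group built on N4, and C9 bears its hydrogen and the amidine group. The geometries come from B3LYP-D3(BJ)/def2-SVP; the barriers, electronic energies in the gas phase, count from the minimum at the reactant end of the path. Between M06-2X/def2-TZVP and ωB97M-V/def2-TZVP this step's barrier moves by +2.3 kcal/mol: from 43.5 kcal/mol to 45.8 kcal/mol. Its class, 137 steps computed alike, has a median of +2.1 kcal/mol for that change, with eight of ten from +1.2 kcal/mol to +2.8 kcal/mol: this step lies inside that span. Take the barrier at M06-2X/def2-TZVP of a next step computed alike and add the median of its class; the barrier at ωB97M-V/def2-TZVP should lie within 0.9 kcal/mol of that: in the class itself that held for eight of ten or more of the steps. 2.3 kcal/mol is this step's miss with nothing added, 0.2 kcal/mol its miss with the median added (43.5 kcal/mol gives 45.6 kcal/mol, against 45.8 kcal/mol at ωB97M-V/def2-TZVP); the second is within the allowance. This step is one of the 137 steps counted.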